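What can be trusted before any number arrives? Only the drawing: `[CH2:4]=[N+:6]=[N-:2].C[C:7]#[C:9]c1ccc(F)cc1>>C[C:7]1=[C:9](c2ccc(F)cc2)[CH2:4][N:6]=[N:2]1`. C7 carries a methyl group and C9 carries the para-fluorophenyl ring; C4 is the methylene end of the diazo unit, with two hydrogens on it, and N2 is its terminal nitrogen, joined to the central N6. As drawn, from left to right, this step is a 1,3-dipolar cycloaddition of a diazo compound to an alkyne. The drawing demands two new bonds, C4-C9 and N2-C7, and C4-N6 drops to a single bond. The triple bond C9-C7 is drawn as a double bond in the product.

Which structure carries the barrier? At the saddle point the reacting atoms form a ring of five atoms. That saddle point and the minima on both sides were optimised at B3LYP-D3(BJ)/def2-SVP. Every other level named below is a single point on those geometries.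

Three things remain open. How high is the barrier at the geometry's own level? What energy lies between the two sides? And how far does each number differ from one level to the next?

What follows is electronic energy at B3LYP-D3(BJ)/def2-SVP in the gas phase, with each barrier counted from the separated molecules, wherever nothing else is named. For the height, the calculation puts the saddle point at a barrier that comes to 16.5 kcal/mol above the separated molecules, in electronic energy at B3LYP-D3(BJ)/def2-SVP in the gas phase. Between the two sides stands a reaction energy that comes to -53.0 kcal/mol between the separate, relaxed molecules of the two sides, in electronic energy at B3LYP-D3(BJ)/def2-SVP in the gas phase.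

Does that barrier belong to this level alone? A sceptic asks for other single points, one change at a time. The first keeps the basis set and exchanges the functional, and it brings a barrier that comes to 19.3 kcal/mol above the separated molecules, in electronic energy at ωB97X-D/def2-SVP//B3LYP-D3(BJ)/def2-SVP in the gas phase. For the two sides, this single point brings a reaction energy that comes to -58.6 kcal/mol between the separate, relaxed molecules of the two sides, in electronic energy at ωB97X-D/def2-SVP//B3LYP-D3(BJ)/def2-SVP in the gas phase. How large is the step from the geometry's own level? In electronic energy in the gas phase, the change from B3LYP-D3(BJ)/def2-SVP to ωB97X-D/def2-SVP//B3LYP-D3(BJ)/def2-SVP raises the barrier, counted from the separated molecules, by 2.8 kcal/mol.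

What happens when the functional stays and the basis set is exchanged? This single point yields a barrier that comes to 21.6 kcal/mol above the separated molecules, in electronic energy at ωB97X-D/def2-TZVP//B3LYP-D3(BJ)/def2-SVP in the gas phase. The two sides now stand at a reaction energy that comes to -54.2 kcal/mol between the separate, relaxed molecules of the two sides, in electronic energy at ωB97X-D/def2-TZVP//B3LYP-D3(BJ)/def2-SVP in the gas phase. Against the starting level, in electronic energy in the gas phase, the change from B3LYP-D3(BJ)/def2-SVP to ωB97X-D/def2-TZVP//B3LYP-D3(BJ)/def2-SVP raises the barrier, counted from the separated molecules, by 5.1 kcal/mol.

One functional remains, on that same basis set. Its single point brings a barrier that comes to 21.1 kcal/mol above the separated molecules, in electronic energy at M06-2X/def2-TZVP//B3LYP-D3(BJ)/def2-SVP in the gas phase. Its figure for the two sides is a reaction energy that comes to -50.5 kcal/mol between the separate, relaxed molecules of the two sides, in electronic energy at M06-2X/def2-TZVP//B3LYP-D3(BJ)/def2-SVP in the gas phase. And the last step to ask about? In electronic energy in the gas phase, the change from B3LYP-D3(BJ)/def2-SVP to M06-2X/def2-TZVP//B3LYP-D3(BJ)/def2-SVP raises the barrier, counted from the separated molecules, by 4.6 kcal/mol.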